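Look first at the drawing: `C[Se@:2](=[O:9])[C:3](C)(C)[CH2:6]c1cccnc1>>C[Se:2][OH:9].C[C:3](C)=[CH:6]c1cccnc1`. C3 carries two methyl groups and is bonded to Se2 and C6. Se2 carries a methyl group and the doubly bonded O9. C6 carries H6 and a pyridine ring. Reading across, H6-O9 forms, H6-C6 and C3-Se2 break, C6-C3 rises to a double bond, and Se2-O9 drops to a single bond.

As drawn, from left to right, this step is a selenoxide syn elimination.

What might these groups do to the barrier? The forecaster reasoned that the bond from C3 to selenium should be weak because C3 carries two methyl groups. It argued that the new double bond should conjugate with the pyridine ring and lower the barrier. The forecaster expected the overall step to release energy. It reasoned that the weak selenium-oxygen double bond and the conjugated alkene should favour the products.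

What has to be fixed before a barrier means anything? The reference has to be named. Unless the sentence names something else, read every energy as electronic energy at ωB97M-V/def2-TZVP on geometries from B3LYP-D3(BJ)/def2-SVP in the gas phase and every barrier as measured from the reactant at its lowest located minimum.

How high, then, is the saddle point? The calculation gives a 26.0 kcal/mol barrier in electronic energy above the reactant at its lowest located minimum at ωB97M-V/def2-TZVP//B3LYP-D3(BJ)/def2-SVP in the gas phase. Concerning that climb, the blind forecast of 18.0 kcal/mol for the barrier in electronic energy above the reactant at its lowest located minimum at ωB97M-V/def2-TZVP//B3LYP-D3(BJ)/def2-SVP in the gas phase lies 8.0 kcal/mol under the calculated value.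

Is that the only number one could quote? Electronic energy is merely the first kind to ask about. With zero-point energy included, the figure becomes a 22.5 kcal/mol barrier in electronic energy with zero-point energy above the reactant at its lowest located minimum at ωB97M-V/def2-TZVP//B3LYP-D3(BJ)/def2-SVP in the gas phase. The enthalpy of activation is the heat content of the saddle point minus that of the reactant, with vibrational and thermal energy counted on top of the electronic energy. For this step the calculation has a 22.5 kcal/mol barrier in enthalpy above the reactant at its lowest located minimum at ωB97M-V/def2-TZVP//B3LYP-D3(BJ)/def2-SVP in the gas phase. The harmonic treatment yields a 21.9 kcal/mol barrier in free energy (harmonic, 1 atm) above the reactant at its lowest located minimum at ωB97M-V/def2-TZVP//B3LYP-D3(BJ)/def2-SVP in the gas phase. What does the handling of low modes do? It brings a 22.2 kcal/mol barrier in free energy (low modes after Grimme, 1 atm) above the reactant at its lowest located minimum at ωB97M-V/def2-TZVP//B3LYP-D3(BJ)/def2-SVP in the gas phase. And the standard state? One computed figure is a 21.9 kcal/mol barrier in free energy (harmonic, 1 M) above the reactant at its lowest located minimum at ωB97M-V/def2-TZVP//B3LYP-D3(BJ)/def2-SVP in the gas phase, and its partner is a 22.2 kcal/mol barrier in free energy (low modes after Grimme, 1 M) above the reactant at its lowest located minimum at ωB97M-V/def2-TZVP//B3LYP-D3(BJ)/def2-SVP in the gas phase.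

A sceptic must also ask what the method contributes, with the geometries held fixed. The barrier in electronic energy above the reactant at its lowest located minimum in the gas phase, always with the saddle point and the minima on both sides as optimised at B3LYP-D3(BJ)/def2-SVP, comes to 16.8 kcal/mol at B3LYP-D3(BJ)/def2-SVP, 20.0 kcal/mol at B3LYP-D3(BJ)/def2-TZVP, 26.0 kcal/mol at M06-2X/def2-TZVP, 18.7 kcal/mol at PBE0-D3(BJ)/def2-SVP and 26.0 kcal/mol at ωB97M-V/def2-TZVP. Taking the changes one at a time, going from B3LYP-D3(BJ)/def2-SVP to B3LYP-D3(BJ)/def2-TZVP//B3LYP-D3(BJ)/def2-SVP, in electronic energy in the gas phase, raises the barrier, counted from the reactant at its lowest located minimum, by 3.2 kcal/mol. Next, going from B3LYP-D3(BJ)/def2-SVP to PBE0-D3(BJ)/def2-SVP//B3LYP-D3(BJ)/def2-SVP, in electronic energy in the gas phase, raises the barrier, counted from the reactant at its lowest located minimum, by 1.9 kcal/mol. Finally, going from B3LYP-D3(BJ)/def2-SVP to M06-2X/def2-TZVP//B3LYP-D3(BJ)/def2-SVP, in electronic energy in the gas phase, raises the barrier, counted from the reactant at its lowest located minimum, by 9.2 kcal/mol.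

Where does the step lead? The path closes with a reaction energy of -7.7 kcal/mol in electronic energy between the minima at the two ends of the path at ωB97M-V/def2-TZVP//B3LYP-D3(BJ)/def2-SVP in the gas phase. The geometry's own level has a reaction energy of -10.6 kcal/mol in electronic energy between the minima at the two ends of the path at B3LYP-D3(BJ)/def2-SVP in the gas phase. Full separation brings a reaction energy of 2.0 kcal/mol in electronic energy between the separate, relaxed molecules of the two sides at ωB97M-V/def2-TZVP//B3LYP-D3(BJ)/def2-SVP in the gas phase. The blind forecast of -15.0 kcal/mol for the reaction energy in electronic energy between the separate, relaxed molecules of the two sides at ωB97M-V/def2-TZVP//B3LYP-D3(BJ)/def2-SVP in the gas phase lies 17.0 kcal/mol under the calculated value.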